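Student: How high is the barrier of this cycloaddition, and from where is it counted?

Tutor: Look at the drawn molecules before any energy. The diene `CO[C:7]1=[CH:4][CH:3]=[CH:1]C1` is a five-membered ring whose four diene carbons run C7, C4, C3, C1, and C7 carries a methoxy group. The alkene `[CH2:9]=[CH:2][N+](=O)[O-]` carries a nitro group on C2, while C9 is a plain methylene end. In the step, written `CO[C:7]1=[CH:4][CH:3]=[CH:1]C1.O=[N+]([O-])[CH:2]=[CH2:9]>>CO[C@@:7]12C[C@@H:1]([CH:3]=[CH:4]1)[CH2:9][C@@H:2]2[N+](=O)[O-]`, C7-C2 forms and C1-C9 forms. C7-C4 drops to a single bond, C3-C1 drops to a single bond, C2-C9 drops to a single bond, and C4-C3 rises to a double bond. The reacting atoms close a ring of six atoms at the transition state, and the path treated is the exo one. In the product `CO[C@@]12C=C[C@@H](C[C@@H]1[N+](=O)[O-])C2` the methoxy carbon and the nitro carbon are neighbours.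

The forecaster reasoned that the methoxy group would push electron density through the diene toward C1. It reasoned that the nitro group would draw density out of the alkene and make C9 the attacking site's target. The forecaster started from an unsubstituted cyclic diene with a plain alkene and expected both groups to bring the climb down, with a small amount expected back for the exo shape. For the reaction energy it reasoned that two pi bonds would turn into two sigma bonds, and it thought the nitro group's lost conjugation would trim the release.

Now a convention is needed: the level is ωB97M-V/def2-TZVP//B3LYP-D3(BJ)/def2-SVP in the gas phase and the energies are given in electronic energy, unless something else is named; a barrier is counted from the separated molecules. For this saddle point the calculation gives a barrier in electronic energy above the separated molecules at ωB97M-V/def2-TZVP//B3LYP-D3(BJ)/def2-SVP in the gas phase that comes to 9.1 kcal/mol. On the height of the climb, the blind forecast of 11.0 kcal/mol for the barrier in electronic energy above the separated molecules at ωB97M-V/def2-TZVP//B3LYP-D3(BJ)/def2-SVP in the gas phase came out 1.9 kcal/mol too high, which counts as a hit. Across the whole step there is a reaction energy of -30.6 kcal/mol in electronic energy between the separate, relaxed molecules of the two sides at ωB97M-V/def2-TZVP//B3LYP-D3(BJ)/def2-SVP in the gas phase. The blind forecast of -34.0 kcal/mol for the reaction energy in electronic energy between the separate, relaxed molecules of the two sides at ωB97M-V/def2-TZVP//B3LYP-D3(BJ)/def2-SVP in the gas phase came out 3.4 kcal/mol too low.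

Your second question concerns the zero. The two partners can form a complex on the way, and counting from it yields a barrier in electronic energy above the complex of the two partners at ωB97M-V/def2-TZVP//B3LYP-D3(BJ)/def2-SVP in the gas phase that comes to 12.5 kcal/mol. At the level of the geometry itself, counted from the complex of the two partners the barrier in electronic energy at B3LYP-D3(BJ)/def2-SVP in the gas phase is 7.7 kcal/mol higher than counted from the separated molecules. Keep basis-set superposition in mind: with a double-zeta basis, partners that sit close use each other's basis functions, so the complex and the saddle point both come out a few kcal/mol too low relative to the separated molecules.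

Next, keep the geometries and change the level: the barrier in electronic energy above the separated molecules in the gas phase, always with the saddle point and the minima on both sides as optimised at B3LYP-D3(BJ)/def2-SVP, comes to 0.1 kcal/mol at B3LYP-D3(BJ)/def2-SVP, -1.4 kcal/mol at PBE0-D3(BJ)/def2-SVP, 7.2 kcal/mol at ωB97X-D/6-311+G(d,p), 5.0 kcal/mol at ωB97X-D/def2-SVP and 9.1 kcal/mol at ωB97M-V/def2-TZVP. Set against the geometry's own level, in electronic energy in the gas phase, the change from B3LYP-D3(BJ)/def2-SVP to ωB97X-D/6-311+G(d,p)//B3LYP-D3(BJ)/def2-SVP raises the barrier, counted from the separated molecules, by 7.0 kcal/mol. With the other hybrid, in electronic energy in the gas phase, the change from B3LYP-D3(BJ)/def2-SVP to PBE0-D3(BJ)/def2-SVP//B3LYP-D3(BJ)/def2-SVP lowers the barrier, counted from the separated molecules, by 1.5 kcal/mol.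

The medium comes at the end. For the continuum of acetonitrile, going from the gas phase to the SMD (solvation model based on density) continuum model of acetonitrile at B3LYP-D3(BJ)/def2-SVP, in electronic energy, moves the barrier, counted from the separated molecules, by 0.4 kcal/mol, which counts as about the same. For toluene, going from the gas phase to the SMD (solvation model based on density) continuum model of toluene at B3LYP-D3(BJ)/def2-SVP, in electronic energy, moves the barrier, counted from the separated molecules, by 0.5 kcal/mol, which counts as about the same.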